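Start with the bonds that form and break in this step: `[Rh+2:4]<-1<-2<-3<-4(<-[n:5]5c(O)c(c(nc5-c5nccc(Cl)[cH:6]5)C(N[C@@H](C5CCCCC5)C)=O)O)(<-[c]5(C)[c]4(C)[c-]3([c]2([c]15C)C)C)[O:3]C(=[O:1])C>>[Rh+2:4]<-1<-2<-3<-4<-5(<-[O:3]=C(C)[OH:1])(<-[c]6(C)[c]5([c]2(C)[c-]4(C)[c]63C)C)[c:6]2c(Cl)ccnc2-c2[n:5]1c(O)c(c(C(=O)N[C@@H](C1CCCCC1)C)n2)O`. In the drawing Rh4-C6 and H6-O1 form while C6-H6 breaks. The step is a carbon-hydrogen cleavage at rhodium in which a bound carboxylate takes the hydrogen. What sits on the metal? The ligands of Rh4 at the start include pentamethylcyclopentadienyl and acetate. OrbMol v2 (a neural network potential) provided the energies and geometries. How do you read the drawing? An arrow shows a ligand atom that lends electrons to the metal, and neighbouring carbons with arrows are held side-on as one unit. N5 belongs to a ring with a second nitrogen and hydroxyl groups, and that ring is joined to a pyridine ring in which C6 sits beside the carbon bearing the chlorine. Now trace the new ring in the end form: Rh4, N5, the carbons that join the rings, C6, and back to Rh4. O3 stays on Rh4 there, as the carbonyl oxygen of acetic acid, and the former H6 sits on O1. Where does C6 stand at the outset? At the start C6 touches Rh4, though the drawing shows no bond. The whole is a singly charged cation, treated without a counterion.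

The blind forecast saw the drawing, the kind of step and a note on the starting form, and no number. The forecaster reasoned that the acetate, held through O3, left O1 free, basic and well placed to reach H6, and that with C6 already at Rh4 the costly opening of a chelate and the approach of the arene were already paid, leaving a modest barrier. The chlorine beside C6 and the pyridine nitrogen both seemed to make H6 more acidic, which favoured the proton transfer and promised a strong metal-aryl bond. Against this, the forecaster weighed the chlorine crowding the metal-bound carbon against the ring ligand and the hydroxyl beside N5 pressing on it, which left some strain in the new metallacycle. The cationic metal stayed electrophilic, and that pointed to an early-to-central transfer. The product held acetic acid through its carbonyl oxygen, a weaker donor than acetate, yet the metal-aryl bond gained in exchange suggested a step near thermoneutral and slightly downhill. At the saddle point the forecaster pictured the bond from Rh4 to C6 almost formed and C6-H6 strongly stretched, with the proton roughly midway but still nearer carbon.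

Now turn to the calculation. OrbMol v2 was fitted to ωB97M-V/def2-TZVPD, and a small network trained at that level on like steps corrected the electronic energies. Electronic energies contain no zero-point energy, while a hydrogen moves in this step. Barriers count from the starting minimum, as gas-phase electronic energy. The path climbs to a saddle point 6.1 kcal/mol above the start. The barrier comes from one initial conformer. The barrier is counted from the form with one free carboxylate arm, not from the chelate. For the barrier the forecast was 11.0 kcal/mol, 4.9 kcal/mol too high. Where does the path end? The second minimum sits 10.5 kcal/mol below the first. That leaves an activation barrier of 16.6 kcal/mol for the way back. The guess for end minus start, -2.0 kcal/mol, came out 8.5 kcal/mol too high.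

What do the atoms do along the way? Rh4-C6 runs from 2.64 Å in the reactant form to 2.25 Å at the transition state and to 2.05 Å in the product form. The guess of 2.20 Å for Rh4-C6 at the saddle point ended up 0.05 Å too short. C6-H6 goes from 1.09 Å in the reactant form to 1.29 Å in the transition structure. The guess of 1.35 Å for C6-H6 at the saddle point was 0.06 Å too long. H6-O1 is 1.35 Å at the saddle point and 0.98 Å in the product form, and at the transition state the angle C6-H6-O1 comes to 168°. Rh4-O3 passes from 2.04 Å through 2.09 Å in the transition state to 2.17 Å. At the transition state the angle O3-Rh4-C6 comes to 98°, and the angle N5-Rh4-C6 is 75° in the transition state and 78° in the product form. Only this step of the cycle was calculated.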